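The bonds to be made in `[N-:1]=[N+:5]=[O:2].CC[C:9]#[C:4]C(C)=O>>CC[c:9]1[n:1][n:5][o:2][c:4]1C(C)=O` are O2-C4 and N1-C9. The step drawn here, read from left to right, is a 1,3-dipolar cycloaddition of nitrous oxide to an alkyne. Nitrous oxide is an open chain of three atoms: N5 stands in the middle with a formal positive charge, N1 is the end atom with a formal negative charge, and O2 is the other end atom, with no formal charge. The alkyne partner is also a ketone. Its triple bond is C4-C9; C9 carries an ethyl group, and C4 carries an acetyl group, joined through the carbonyl carbon. Neither C4 nor C9 bears a hydrogen. The product is one neutral molecule built on a five-membered ring of two carbons, two nitrogens and one oxygen, in the sequence N1, N5, O2, C4, C9. The new bond O2-C4 joins the oxygen end of the chain to the acetyl-bearing carbon, and the new bond N1-C9 joins its nitrogen end to the ethyl-bearing carbon. The drawing shows no bond gone: O2-N5 and N5-N1, drawn double in nitrous oxide, and C4-C9 are ring bonds in the product, and no atom leaves its partner. The two levels differ in how the energy is computed, not in the structures: the geometries are those of B3LYP-D3(BJ)/def2-SVP; each reaction energy is taken between the separate, relaxed molecules of the two sides; the comparison is of electronic energies in the gas phase. This step's reaction energy is -46.1 kcal/mol at B3LYP-D3(BJ)/def2-SVP and -39.4 kcal/mol at B3LYP-D3(BJ)/def2-TZVP: the reaction energy shifts by +6.7 kcal/mol. In this class, with 56 steps counted, shifts run from +5.3 kcal/mol to +6.7 kcal/mol in eight cases of ten, with a median of +5.8 kcal/mol; this step, one of those counted, lies at the upper end of that span. As to a further step of the class, the reaction energy at B3LYP-D3(BJ)/def2-TZVP is estimated as the one at B3LYP-D3(BJ)/def2-SVP plus 5.8 kcal/mol; 0.9 kcal/mol is the margin (how far that span reaches from its median); it is the shift's spread that the margin measures: how near either level comes to the true value is another matter. On this step: -46.1 kcal/mol plus 5.8 kcal/mol gives -40.3 kcal/mol, against -39.4 kcal/mol at B3LYP-D3(BJ)/def2-TZVP, 0.9 kcal/mol away, inside the margin.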